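Let us begin with what the forecaster could see, and what it could not. On the board it has the two structures and the bonds that change; it has no number from the calculation. We write the reaction as drawn: `O=C(/[CH:5]=[CH:2]/c1sccc1)c1c(=O)n(CC)c2c(c1O)cccc2.C1[CH:8]=[CH:4][CH:7]=[CH:3]1>>c1csc([C@H:2]2[C@@H:5]([C@H:3]3[CH:7]=[CH:4][C@@H:8]2C3)C(c2c(O)c3ccccc3n(CC)c2=O)=O)c1`. The drawing shows a Diels-Alder reaction.

Let us read the drawing slowly. The substrate carries a ketone carbonyl on C5, and C5 is joined by a double bond to C2, which bears a thiophene ring. The ketone carbon is attached to a ring that also has a hydroxyl group on the neighbouring carbon. The cyclopentadiene offers C8, C4, C7 and C3 as its four unsaturated carbons, and a methylene carbon closes its ring. Two bonds form, C2-C8 and C5-C3. In the product C5-C2 becomes single, C4-C7 becomes double, and C8-C4 and C7-C3 drop to single bonds.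

What can we say from these structures alone? The forecaster reasoned that the ring hydroxyl group would pull on the ketone carbonyl through an internal contact. To the forecaster that contact would act like a built-in acid catalyst and would lower the acceptor orbital of the alkene. That pull should make C2 the electrophilic end, so the diene terminus C8 should attack it first. It expected C2-C8 to be clearly shorter than C5-C3 in the transition structure. The forecaster thought the thiophene ring on C2 would work somewhat against this because its conjugation with the alkene would have to be given up. The forecaster judged that this would soften the contrast between the two bonds and leave its direction intact.

For the height of the step, the forecaster reasoned from a simple activated alkene with the same diene. The substituent on C2 and the lost conjugation should add to that barrier. The internal contact and the attraction between the large substrate and the diene should take some of it back.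

We turn now to the calculation. Energies and coordinates are those of OrbMol v2, which is a neural network potential. The potential was trained to match ωB97M-V with def2-TZVPD. Geometries and energies both carry a correction from a small network taught on like steps at the potential's target DFT level. Barriers count from the separated molecules, as gas-phase electronic energy. The computation gives a barrier of 12.2 kcal/mol. The blind guess of 11.0 kcal/mol for the barrier came out 1.2 kcal/mol too low. Beside it on the board goes a -27.0 kcal/mol reaction energy between the separated, relaxed molecules of the two sides. A single starting conformer stands behind the barrier.

Now we look at the transition state itself. Charges and Wiberg bond orders were computed with GFN2-xTB. In the alkene unit of the substrate we find C5-C2 with a bond order of 1.39 in the transition structure. In the cyclopentadiene ring we have C8-C4 with a bond order of 1.45, C7-C3 with a bond order of 1.48 and C4-C7 with a bond order of 1.40. The pair of new bonds gives C2-C8 with a bond order of 0.33 and C5-C3 with a bond order of 0.26.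

Distances are the last thing we want on the board. For scale we set down C2-C8 measuring 1.57 Å at the path's end and C5-C3 measuring 1.58 Å in the path's last minimum. C2-C8 at the saddle, 2.17 Å, is shorter than C5-C3, 2.26 Å. The blind forecast of 2.07 Å for C2-C8 at the saddle point proved 0.10 Å too short. Turning to the other new bond, the guess of 2.52 Å for C5-C3 turned out 0.26 Å too long. The carbonyl group on the alkene lies away from the diene (exo), and the other approach is not told here.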